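Start with what the drawing can vouch for. The difluoromethyl member is `FC(F)[C:10]1=[CH:8][C:6](=[O:5])[C:1](=[O:2])[O:9]1>>FC(F)[C:10]([CH:8]=[C:6]=[O:5])=[O:9].[C-:1]#[O+:2]`. The reactant, `[O:5]=[C:6]1[CH:8]=[C:10](C(F)F)[O:9][C:1]1=[O:2]`, is a five-membered ring. The trimethylsiloxy member starts from `C[Si](C)(C)O[C:10]1=[CH:8][C:6](=[O:5])[C:1](=[O:2])[O:9]1`. The one change is the group on C10. Two bonds break, O9-C1 and C1-C6, so C1 and O2 leave as carbon monoxide. No bond to C10 forms or breaks as drawn, yet its neighbour O9 loses the bond to C1. O9-C10 and C6-C8 rise to double bonds, C1-O2 rises to a triple bond and C8-C10 drops to a single bond. Can a group in that position be judged from the drawing alone?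

The forecaster reasoned that the trimethylsiloxy oxygen would push its lone pair through C10-C8 into the C6 carbonyl and stabilize the closed ring. It expected that help to be lost as the ring opens. It reasoned that negative charge developing on the O9-C10-C8 fragment would be disfavoured by this group. The difluoromethyl group was thought to offer the reactant no such help and to accommodate that charge in the transition state. The forecaster concluded that the difluoromethyl member would have the lower barrier, and it guessed a definite size for the gap.

Energies are given in electronic energy at ωB97M-V/def2-TZVP//B3LYP-D3(BJ)/def2-SVP in the gas phase, unless something else is named, and a barrier is counted from the reactant at its lowest located minimum. On the order of the two members, the blind forecast that the difluoromethyl member would have the lower barrier does not hold: the barrier in electronic energy above the reactant at its lowest located minimum at ωB97M-V/def2-TZVP//B3LYP-D3(BJ)/def2-SVP in the gas phase for the difluoromethyl member, 24.6 kcal/mol, is higher than that for the trimethylsiloxy member, 19.5 kcal/mol. As to magnitude, the blind forecast of 2.0 kcal/mol for the gap by which the difluoromethyl member would lie below the other, both barriers taken in electronic energy above the reactant at its lowest located minimum at ωB97M-V/def2-TZVP//B3LYP-D3(BJ)/def2-SVP in the gas phase, came out 7.1 kcal/mol too large. In the calculation, the barrier in electronic energy above the reactant at its lowest located minimum at ωB97M-V/def2-TZVP//B3LYP-D3(BJ)/def2-SVP in the gas phase of the trimethylsiloxy member lies 5.1 kcal/mol below that of the difluoromethyl member.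

What has to be known next is how each saddle point looks. Bond orders are Wiberg bond orders in the IAO basis, at B3LYP-D3(BJ)/def2-SVP. O9 stands next to the carbon that carries the varied group. The bonds to ask about are therefore O9-C1 and then C1-C6. The two members are about the same in the O9-C1 distance, the C1-C6 distance, the share of its change in bond order that O9-C1 has made and the share of its change in bond order that C1-C6 has made, all at the transition state. And within each member, how do the two breaking bonds compare? At the transition state of the difluoromethyl member, C1-C6 is less advanced than O9-C1, and O9-C1 is further along than C1-C6 at the transition state of the trimethylsiloxy member.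

Where on the path do these saddle points stand? The transition state is late in both members.

A sceptic also wants to see where the step ends. For the finish of the step, the reaction energy in electronic energy between the separate, relaxed molecules of the two sides at ωB97M-V/def2-TZVP//B3LYP-D3(BJ)/def2-SVP in the gas phase for the difluoromethyl member, 9.9 kcal/mol, is higher than that for the trimethylsiloxy member, 4.3 kcal/mol.

One question remains: how much of the barrier difference hangs on the level of theory? The barrier in electronic energy above the reactant at its lowest located minimum at B3LYP-D3(BJ)/def2-SVP in the gas phase for the difluoromethyl member, 23.9 kcal/mol, is higher than that for the trimethylsiloxy member, 20.1 kcal/mol.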